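The 1,3-dioxolan-2-yl member: `[BH3-:7][NH3+:4].C[C:3](CC1OCCO1)=[O:5]>>[BH2:7][NH2:4].C[C@@H:3](CC1OCCO1)[OH:5]`

The 2-furyl member: `[BH3-:7][NH3+:4].C[C:3](Cc1ccco1)=[O:5]>>[BH2:7][NH2:4].C[C@@H:3](Cc1ccco1)[OH:5]`

One class holds both reactions shown: taken from left to right as drawn, either one is a transfer of two hydrogens from an amine borane to a carbonyl group.

Same in both: the amine borane on the left-hand side, with a formal minus charge on B7 and a formal plus charge on N4, and a ketone whose carbonyl carbon C3 carries a methyl group and a methylene carbon. B7 and N4 have three hydrogens each there, H7 among those on B7 and H4 among those on N4. On the right-hand side stand an uncharged partner, with two hydrogens on each of B7 and N4, and a secondary alcohol. Two bonds are new on that side, H4-O5 and H7-C3; two are gone, H4-N4 and B7-H7. C3-O5 drops to a single bond, and C3 is drawn with a defined configuration.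

The one changed group: the 1,3-dioxolan-2-yl member has a saturated five-membered ring with two oxygens, attached through the carbon between them; the 2-furyl member has a five-membered ring with one oxygen and two carbon-carbon double bonds, attached through a carbon next to that oxygen. Either group is bonded to the methylene carbon. That puts it further off: on both sides, this one carbon stands between the group and C3.

A reaction energy is, for both members, the difference between the separate, relaxed molecules of the two sides, left-hand side subtracted from right-hand side; reaction energies are ranked with their signs, the more negative being the lower, and not ranked at 1.0 kcal/mol or less apart; the level B3LYP-D3(BJ)/def2-SVP and electronic energy are common to the four reaction energies; the structures of reactants and products were optimised once, in the gas phase, and both media use them.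

In the gas phase the 1,3-dioxolan-2-yl member shows a reaction energy of -21.0 kcal/mol, the 2-furyl member one of -20.4 kcal/mol; neither is named as the lower, since 0.6 kcal/mol is too close to call.

In a conductor-like polarizable continuum model of acetonitrile the reaction energy of the 1,3-dioxolan-2-yl member is -9.5 kcal/mol and that of the 2-furyl member -8.4 kcal/mol; the 1,3-dioxolan-2-yl member's reaction energy is the lower of the two, by 1.1 kcal/mol.

On paper, the 2-furyl member's reaction forwards and the 1,3-dioxolan-2-yl member's backwards add up to an exchange, whose energy is the 2-furyl member's reaction energy less the 1,3-dioxolan-2-yl member's.

The step from the gas phase to the conductor-like model of acetonitrile changes the reaction energy of the 1,3-dioxolan-2-yl member by +11.5 kcal/mol and that of the 2-furyl member by +12.0 kcal/mol: the difference goes from +0.6 kcal/mol to +1.1 kcal/mol, a change of 0.5 kcal/mol.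

For 271 counted pairs from 249 reactions of the class, signs aside, the median is 10.4 kcal/mol for a reaction energy's shift and 0.6 kcal/mol for a difference's change, and 1.3 kcal/mol bounds the change in eight pairs out of ten; ranking is possible in the gas phase for 198 pairs: in the conductor-like model of acetonitrile the ranking comes out the same in 183, opposite in 1, too close to call in 14; this pair is one of the pairs counted for the class.

For one more pair from the class, take the difference in the conductor-like model of acetonitrile to be its value in the gas phase: within 1.3 kcal/mol of that value eight times out of ten; the ranking is kept in 183 of 198 ranked pairs; a difference changes by 0.6 kcal/mol in the median, a reaction energy on its own shifts by 10.4 kcal/mol: at least twice as much; agreement between the two settings is counted; the accuracy of the continuum model is a separate matter.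

The rule, applied to this pair, misses by 0.5 kcal/mol, within the 1.3 kcal/mol allowed; no ranking can be given in the gas phase; in the conductor-like model of acetonitrile the 1,3-dioxolan-2-yl member is the lower.

How often such an estimate holds was counted on some computed cases of the class; for further cases it may hold less often.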